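Let us put the step on the board: `S(c1cc(NC(CN)=O)ccc1)c1ccc(n[c:1]1[O-:2])N1CCN(C)CC1.C[CH2:6][Br:9]>>c1c(NC(CN)=O)cccc1Sc1[c:1](nc(N2CCN(C)CC2)cc1)[O:2][CH2:6]C.[Br-:9]`.

The forecaster thought at once of O2 attacking C6 from the back while bromide leaves. The step is a displacement of halide from an alkyl halide by an aryloxide. We read the drawing together. O2 carries the negative charge and sits on C1, in a six-membered ring with one nitrogen. The other molecule is small: C6 bears the bromine and a methyl group. One bond forms, O2-C6, and one breaks, C6-Br9.

Now the forecaster's reasoning, piece by piece. The forecaster reasoned that the charge on O2 would be shared with the ring nitrogen and the ring carbons. It reasoned that such an anion should react less readily than a simple alkoxide. The forecaster thought the amino group from the piperazine ring would help a little. The sulfur group beside C1 was thought to withdraw slightly. The forecaster argued that the methyl group on C6 would hinder the approach and raise the barrier. It reasoned that the binding of the partners would give the barrier no help. The forecaster expected bromide on its own to be only moderately stabilised, so the step should release only moderate energy. The forecaster concluded that the transition state should be fairly central. It expected C6-Br9 to be stretched there and O2-C6 to stand clearly beyond its final length. The forecaster judged that these points were enough to put a figure on the barrier and on both lengths.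

We leave the forecast there and turn to the calculation. OrbMol v2 (a neural network potential) yielded the energies and geometries. The zero is the complex of both partners, in gas-phase electronic energy, except where stated.

How high is the step? The calculation yields a 12.5 kcal/mol barrier. The blind forecast of 15.0 kcal/mol for the barrier lies 2.5 kcal/mol over the calculated value. The barrier belongs to a single initial conformer.

Next we look inside the saddle point. GFN2-xTB yielded the Wiberg bond orders and the charges. Three bonds go on the board here: an O2-C6 bond order of 0.29 at the saddle point, a C6-Br9 bond order of 0.53 and a C1-O2 bond order of 1.38. Between the two molecules, the substrate has given up charge at the saddle point, and the bromoethane has taken up charge at the transition state.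

Let us write up the distances, beginning with the bond that breaks. We have C6-Br9 of length 1.98 Å at the path's start, and the saddle point has C6-Br9 measuring 2.43 Å at the saddle point. The guess of 2.33 Å for C6-Br9 is 0.10 Å shorter than the calculated value.

The bond that forms goes on the board beside it. The product has O2-C6 of length 1.43 Å at the product end, and the optimised saddle point has O2-C6 at 2.10 Å at the transition state. The forecast of 2.00 Å for O2-C6 is 0.10 Å shorter than the calculated value. The potential approximates ωB97M-V with def2-TZVPD.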